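Let us start with what the drawing itself tells us. One partner is `C[CH:1]=[CH2:5]`: a double bond between C1 and C5, with a methyl group on C1 and nothing but hydrogens on C5. The other partner is `OC[NH:6][OH:4]`: N6 is bonded to O4, N6 carries H6 and a hydroxymethyl group, and O4 carries H4. On the product side we have `C[CH2:1][CH3:5]` and `OC[N:6]=[O:4]`. So two hydrogens cross over. C1-H6 forms and C5-H4 forms. N6-H6 breaks and O4-H4 breaks. C1-C5 drops to a single bond, and N6-O4 rises to a double bond. If we go round the reacting atoms, C1, C5, H4, O4, N6 and H6, we count a ring of six.

What would one expect from that alone? The forecaster reasoned that both transfers are coupled through the same ring, so the path should run through a single transition state with no intermediate. It expected a donor bond in such a ring to stretch before the acceptor bond has shortened, so O4-H4 should change before C5-H4. The forecaster judged that the driving force is moderate and that the transition state should therefore lie about midway, with both hydrogens partway across. The forecaster argued that the new nitrogen-oxygen double bond is a weak reward, so the barrier should stand above that of a diazene reducing an alkene.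

Before we walk the path we fix our conventions: barriers are counted from the complex of the two partners; unless something else is named they are given in electronic energy, in the gas phase, at B3LYP-D3(BJ)/def2-SVP. And for the bonds, the bond orders are of Wiberg's kind, in the IAO basis.

Now we walk from the reactant end, and we keep an eye on the two hydrogens separately, H4 between O4 and C5, H6 between N6 and C1. On the way up, 26% into the stretch of the path in which the bonds change, the electronic energy at B3LYP-D3(BJ)/def2-SVP in the gas phase stands at 20.6 kcal/mol above the complex of the two partners; C1-H6 is 1.72 Å long (bond order 0.10), C5-H4 is 1.51 Å long (0.26), N6-H6 is 1.05 Å long (0.80), O4-H4 is 1.11 Å long (0.62).

Where is the top? The calculation says that the transition state lies at 41% of the stretch of the path in which the bonds change. On its position: the blind forecast that the transition state would be central holds: judged by how far the bond changes have come, the transition state is central. The height of the climb comes out as a barrier of 29.5 kcal/mol in electronic energy above the complex of the two partners at B3LYP-D3(BJ)/def2-SVP in the gas phase. On the same geometries the calculation also gives a barrier of 41.0 kcal/mol in electronic energy above the complex of the two partners at ωB97M-V/def2-TZVP//B3LYP-D3(BJ)/def2-SVP in the gas phase. On the height: the blind forecast of 32.0 kcal/mol for the barrier in electronic energy above the complex of the two partners at B3LYP-D3(BJ)/def2-SVP in the gas phase came out 2.5 kcal/mol too high.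

Do the two donor bonds let go at one moment? According to the calculation, along the path O4-H4 changes before N6-H6. The crossing points say where each hydrogen stands: O4-H4 reaches half of its change at 34% of the stretch of the path in which the bonds change, and N6-H6 reaches half of its change at 49% of that stretch. Within the motion of H4 itself: the blind forecast that O4-H4 would change before C5-H4 along the path stays open: the calculation does not settle it.

Beyond the top we look at the same four bonds again, now with the question of what remains between the hydrogens and their old partners. On the way to the products, 74% into the stretch of the path in which the bonds change, the electronic energy at B3LYP-D3(BJ)/def2-SVP in the gas phase stands at 14.6 kcal/mol above the complex of the two partners; C1-H6 is 1.10 Å long (bond order 0.81), C5-H4 is 1.12 Å long (0.89), N6-H6 is 1.65 Å long (0.13), O4-H4 is 1.78 Å long (0.06).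

The remaining question is the shape of the whole path: the blind forecast that the path would run in one stage holds: the path has a single stage.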